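Student: Can you walk me through this step, `[O-][N+](c1cc(Cl)[c:2]c(N(C[CH:7]=[CH2:1])C(/C=C/c2ccccc2)=O)c1N)=O>>Nc1c2N(C(=O)/C=C/c3ccccc3)C[CH:7][CH2:1][c:2]2c(cc1[N+](=O)[O-])Cl`?

Tutor: How far apart are C1 and C2 at the saddle point, and how high is the climb to it? Begin with the drawn structures. In the reactant, C2 is the ring carbon with the unpaired electron. On one side it has the carbon bearing the chlorine, and on the other the carbon bearing the amide nitrogen. That nitrogen carries the acyl group with its phenyl ring, and also the allyl group: a methylene, then C7, double-bonded to the terminal carbon C1. In the product, C1-C2 is a new bond, C1-C7 turns into a single bond, and the unpaired electron sits on C7. One bond forms and none breaks. This is a six-membered ring closure by an aryl radical on an allyl group. The amino and nitro groups stand on the same aromatic ring, on the side away from C2. So what does the transition state look like, and how much has each of the two bonds changed there?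

The transition state has C1-C2 at 2.36 Å in the transition state, beside a C1-C7 distance of 1.34 Å at the transition state. For comparison, the reactant shows C1-C7 of length 1.32 Å in the path's first minimum. The product shows C1-C2 of length 1.51 Å at the end of the path, beside a C1-C7 separation of 1.49 Å at the product end.

Now the energies. Here, values are gas-phase electronic energy, counted from the path's first minimum. Both geometries and energies were taken from a neural network potential, OrbMol v2. How high is the climb? This step has a barrier of 2.1 kcal/mol. And where does it finish? The calculation arrives at a reaction energy that comes to -40.7 kcal/mol between the two end minima. The barrier belongs to a single starting conformer. The potential mimics ωB97M-V with def2-TZVPD.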